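Let us put the step on the board and look at it slowly: `Fc1cc(F)cc([SiH2:7][CH2:3][C:1]#[N:6])c1>>Fc1cc(F)cc([SiH2:7][N:6]=[C:1]=[CH2:3])c1`. The step drawn here, read from left to right, is a 1,3 shift of silicon from carbon to nitrogen in alpha-silyl nitriles.

The forecaster thought of silicon bridging the two ends of a three-atom chain. Let us read that chain off the board before we go on. On the left, C3 is a methylene carbon between Si7 and the cyano group, and N6 is the bare end of that group. On the right, C3 is a terminal methylene carbon, C1 stands between C3 and N6, and N6 carries the silicon. Si7 keeps its two hydrogens and its phenyl ring with two fluorines on both sides. Si7-C3 breaks and Si7-N6 forms. C3-C1 rises to a double bond, and C1-N6 goes from a triple bond to a double bond.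

We stay with the forecaster for a while, with nothing computed on the board. It reasoned that silicon could take on a fifth neighbour. It expected the leaving carbon and the incoming nitrogen to be bound to silicon at the same moment at the saddle point. The forecaster reasoned that the two fluorines on the ring would make silicon more electrophilic. It expected silicon then to accept the nitrogen lone pair more readily, and it reasoned that this would ease the barrier somewhat. The two hydrogens on silicon should stand little in the way of the nitrogen. The forecaster expected the nitrile to need considerable bending, and it reasoned that this would push the barrier up again. The forecaster guessed a single figure for the barrier from these two pulls.

The geometry came next in its reasoning. The forecaster reasoned that the long bonds of silicon would leave both partial bonds extended at the saddle point. Si7-C3 should be stretched beyond its normal length. Si7-N6 should sit shorter than that, since it should be the shorter bond by nature. The forecaster assumed that the two ends of the step would be close in stability, with silicon trading a carbon bond for a somewhat stronger nitrogen bond. It concluded that the transition state would be central.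

So we have three questions on the board. How long are the two bonds at the saddle point, where on the path does that point lie, and how high is it?

We open the calculation now. The optimised structure at the saddle point has a single imaginary frequency of 416i cm-1, and the path runs in one stage.

Take the bond that breaks. The calculation starts from an Si7-C3 distance of 1.92 Å at the reactant end of the path and arrives at an Si7-C3 distance of 2.43 Å at the transition state. The forecast of 2.25 Å for Si7-C3 turned out 0.18 Å too short.

Now the bond that forms. In the calculation the path ends on an Si7-N6 distance of 1.75 Å at the product end of the path, and the saddle point has an Si7-N6 distance of 2.19 Å at the transition state. The forecast of 2.10 Å for Si7-N6 turned out 0.09 Å too short, which counts as a hit.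

Let us go from distances to the bonds themselves. From here on, by bond order is meant the Wiberg bond order in the IAO basis, by charge the IAO charge, at B3LYP-D3(BJ)/def2-SVP. The saddle point carries a bond order of 0.25 for Si7-N6 at the transition state and a bond order of 0.26 for Si7-C3. Along the chain we read a bond order of 1.35 for C3-C1 and a bond order of 2.30 for C1-N6. Si7-N6 has covered 27% of the way to its product bond order, and Si7-C3 has covered 72% of the way to its product bond order. Si7-C3 is further along than Si7-N6 at the transition state. The motion across the saddle point divides as well: Si7-N6 makes up 56% of the stretching of the two forming and breaking bonds in the imaginary mode, and Si7-C3 makes up 44% of the stretching of the two forming and breaking bonds in the imaginary mode. The two forming and breaking bonds have made 49% of their change in bond order on average at the transition state. The blind forecast that the transition state would be central holds: the saddle point is central.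

Before we leave the saddle point, we write the charges beside those of the reactant, atom by atom. The calculation puts a charge of 0.81 e on Si7 at the reactant end of the path and a charge of 0.96 e on Si7 at the transition state. The carbon that silicon leaves has a charge of -0.55 e on C3 at the reactant end of the path and a charge of -0.52 e on C3 at the transition state. The nitrogen that receives silicon has a charge of -0.25 e on N6 at the reactant end of the path and a charge of -0.38 e on N6 at the transition state.

That leaves the energies. Unless the sentence names something else, read every energy as electronic energy at ωB97M-V/def2-TZVP on geometries from B3LYP-D3(BJ)/def2-SVP in the gas phase and every barrier as measured from the reactant at its lowest located minimum. The step as drawn comes with a reaction energy of 9.8 kcal/mol at ωB97M-V/def2-TZVP//B3LYP-D3(BJ)/def2-SVP in the gas phase, in electronic energy, between the reactant and the product, each at its lowest located minimum. At this level the step is more uphill than the forecaster assumed when it took the two ends to be close in stability. The climb to the saddle point comes out as a 51.3 kcal/mol barrier at ωB97M-V/def2-TZVP//B3LYP-D3(BJ)/def2-SVP in the gas phase, in electronic energy, above the reactant at its lowest located minimum. The blind forecast of 33.0 kcal/mol for the barrier in electronic energy above the reactant at its lowest located minimum at ωB97M-V/def2-TZVP//B3LYP-D3(BJ)/def2-SVP in the gas phase turned out 18.3 kcal/mol too low.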